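Problem. The acyclic diene `C/C=C(/C)C=C(C)C` closes to the cyclobutene `CC1=CC(C)(C)[C@@H]1C`, written with labels as `C[C:5](C)=[CH:4]/[C:6](C)=[CH:3]\C>>C[C:5]1(C)[CH:4]=[C:6](C)[C@H:3]1C`. How high is the barrier of this ring closure, and what is its reaction energy? The convention for the answer is this: unless something else is named, an energy here is an electronic energy at B3LYP-D3/TZVP in the gas phase, and a barrier is counted from the reactant as the data set optimised it on its own. The RGD1 data set reports no path followed from this saddle point at a DFT level; it assigned the saddle point to this reaction with a trained classifier; the energies, at B3LYP-D3/TZVP, are the set's own, and the bond orders and charges are ours, at B3LYP-D3(BJ)/def2-SVP on the set's geometries.

Solution. The structures are read before any number is asked for. In the reactant, four carbon atoms stand in a row: C5, which bears two methyl groups, is doubly bonded to C4; C4 is singly bonded to C6, which bears one methyl group; and C6 is doubly bonded to C3, which bears one methyl group and one hydrogen. In the product, C5 and C3 are bonded to each other, so these four atoms make a four-membered ring. The changes can be read from the drawings. C5-C3 forms. C6-C3 drops to a single bond, and so does C5-C4. C6-C4 rises to a double bond. No atom leaves the molecule and none joins it, and the reacting atoms at the saddle point form a ring of four atoms. C3 becomes a stereocentre in the product.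

The questions for a solver are how close the two ends of the diene stand at the saddle point, how the four changing bonds look there, and what the closure costs.

From the structures alone, the forecaster reasoned that the two end carbons would turn in the same sense as they approach each other. It reasoned that the methyl groups on the two ends would have to push past one another, which should add to the cost. The forecaster thought that the pair of methyl groups on C5 might ease the approach, so that the barrier should resemble that of the unsubstituted closure. That closure was expected to be costly, since the forecaster judged that the diene gives up its conjugation for a four-membered ring. The forecaster assumed an extended reactant, so that folding it up would be paid for within the barrier as well. For the new bond, the forecaster pictured the two ends at the saddle point beyond a single-bond distance but closer than in the extended diene.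

Now the geometry of the saddle point. The calculation places C5-C3 at 2.24 Å at the transition state. On this distance: the forecast of 2.18 Å for C5-C3 was 0.06 Å too short, which counts as a hit.

For the electronic picture a definition is needed: charges are IAO charges and bond orders are Wiberg bond orders in the IAO basis, at B3LYP-D3(BJ)/def2-SVP on the data set's geometries. The calculation gives a bond order of 0.52 for C5-C3 at the transition state, and C5-C3 stands at 53% of its change in bond order. The two former double bonds appear with a bond order of 1.32 for C6-C3 and a bond order of 1.31 for C5-C4. The bond between them shows a bond order of 1.55 for C6-C4. On the position of the saddle point between the two sides: this is a central transition state. The charges on the two bonding carbons are -0.13 e on C3 at the transition state and 0.07 e on C5.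

Then the energies. For the closure the calculation gives a barrier in electronic energy at B3LYP-D3/TZVP in the gas phase (above the reactant as the data set optimised it on its own) that comes to 50.5 kcal/mol. On the height of the barrier: the blind forecast of 43.0 kcal/mol for the barrier in electronic energy at B3LYP-D3/TZVP in the gas phase (above the reactant as the data set optimised it on its own) was 7.5 kcal/mol too low. The balance between the two sides is a reaction energy in electronic energy at B3LYP-D3/TZVP in the gas phase (between the molecules of the two sides, each as the data set optimised it on its own) that comes to 11.7 kcal/mol. For the ring opening of the cyclobutene, the calculation gives a reverse barrier of 38.8 kcal/mol in electronic energy at B3LYP-D3/TZVP in the gas phase (above the product as the data set optimised it on its own).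

In short: a barrier of 50.5 kcal/mol in electronic energy at B3LYP-D3/TZVP in the gas phase (above the reactant as the data set optimised it on its own); a reaction energy of 11.7 kcal/mol in electronic energy at B3LYP-D3/TZVP in the gas phase (between the molecules of the two sides, each as the data set optimised it on its own).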